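Trust nothing yet but the drawing: `COC(=O)[N-:4][N+:9](C)=[CH2:8].FC(F)(F)[C:2]#[CH:6]>>COC(=O)[N:4]1[N:9](C)[CH2:8][CH:6]=[C:2]1C(F)(F)F`. On the left, N4 carries the formal negative charge and also the ester group, the methoxycarbonyl unit. N4 is joined to N9, which carries the formal positive charge and a methyl group. N9 is double-bonded to C8, a methylene end with two hydrogens. The reacting ends of that unit are N4 and C8, with N9 between them. In the alkyne, C2 bears the trifluoromethyl group, and C6, at the other end of the triple bond, bears one hydrogen. The reacting ends of the alkyne are C2 and C6, and nothing but the triple bond lies between them.

The drawn product demands two new bonds, C8-C6 and N4-C2. C8-N9 drops to a single bond. C6-C2, triple in the alkyne, stands double in the product, with C2 still bearing the trifluoromethyl group and C6 still bearing its hydrogen. The product as drawn holds a five-membered ring and carries no formal charges. N4 keeps the ester group there, and N9 keeps the methyl group. What name does the drawing earn? As drawn, from left to right, this step is a 1,3-dipolar cycloaddition of an azomethine imine to an alkyne.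

Energies and bond orders have to come from the calculation. Unless the sentence names something else, read every energy as electronic energy at B3LYP-D3(BJ)/def2-SVP in the gas phase and every barrier as measured from the complex of the two partners. The bond orders are of Wiberg's kind, in the IAO basis.

How far apart do C8 and C6 stand at a point on the path, and N4 and C2? 25% of the way along the stretch of the path in which the bonds change, the electronic energy at B3LYP-D3(BJ)/def2-SVP in the gas phase lies 5.5 kcal/mol above the complex of the two partners; C8-C6 measures 2.42 Å (bond order 0.18), N4-C2 measures 2.40 Å (0.16).

Where, then, does the transition state lie? The transition state is reached at 32% of the stretch of the path in which the bonds change. Is a place on the path the same thing as progress of the bonds? Judged by how far the bond changes have come at the transition state, 23% on average (under 40% early, over 60% late), the transition state is early; the per cent of the stretch says where it lies on the way, which is another measure.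

How high is that transition state? The calculation assigns it a barrier of 5.9 kcal/mol above the complex of the two partners, in electronic energy at B3LYP-D3(BJ)/def2-SVP in the gas phase. Beside that stands a barrier of 8.6 kcal/mol above the complex of the two partners, in electronic energy at ωB97M-V/def2-TZVP//B3LYP-D3(BJ)/def2-SVP in the gas phase. The path runs in one stage.

Are C8-C6 and N4-C2 true bonds further along, or only lines in a drawing? 96% of the way along the stretch of the path in which the bonds change, the electronic energy at B3LYP-D3(BJ)/def2-SVP in the gas phase lies 44.3 kcal/mol below the complex of the two partners; C8-C6 measures 1.54 Å (bond order 0.99), N4-C2 measures 1.57 Å (0.95).

At 96% of that stretch the path is not yet at its end: the energy there lies 19.4 kcal/mol above the minimum at the product end of the path. The step has a reaction energy that comes to -63.7 kcal/mol between the minima at the two ends of the path, in electronic energy at B3LYP-D3(BJ)/def2-SVP in the gas phase.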